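`C[C:7](CSc1nc(NN)c2c(c1C#N)CCCC2)=[O:6].[FeH2:3]<-1<-2(<-[C-]#[O+])<-[P:2](C(C)C)(CC[NH:8]1CC[P:1]2(C(C)C)C(C)C)C(C)C`

On both sides of this step the pincer stays on Fe3 through N8, P1 and P2, H8 stays on N8, H3a stays on Fe3, and the carbon monoxide stays on the metal. The partner keeps its pyridine ring, with the nitrile, the hydrazine group and the fused carbocycle, and a sulfur atom links that ring to the carbon next to C7. The step is drawn here: `C[C:7](CSc1nc(NN)c2c(c1C#N)CCCC2)=[O:6].[FeH2:3]<-1<-2(<-[C-]#[O+])<-[P:2](C(C)C)(CC[NH:8]1CC[P:1]2(C(C)C)C(C)C)C(C)C>>C[C@@H:7](CSc1nc(NN)c2c(c1C#N)CCCC2)[O-:6].[FeH+:3]<-1<-2(<-[NH:8](CC[P:1]1(C(C)C)C(C)C)CC[P:2]2(C(C)C)C(C)C)<-[C-]#[O+]`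

The step is the shift of a hydride from a pincer complex of iron to a carbonyl group, as far as the ion pair. The ligands on Fe3 at the start include carbon monoxide and an amine pincer with two diisopropylphosphino arms. The amine N8 carries H8 and ethylene chains that run to P1 and P2, and the hydrides H3a and H3b complete the set on Fe3. The neural network potential OrbMol v2 supplied the energies and geometries. In the drawing C7-H3b forms, and Fe3-H3b breaks. In the ketone C7 carries O6 and a methyl group; in the product form C7 is a stereocentre, O6 bears a negative charge and Fe3 a positive charge.

The drawing leaves several matters open. Do the two molecules stand apart in the reactant form? Does H3b part fully from the metal in the product form? Does H8 on N8 take a share in the step? Which spin state does the complex hold?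

At the start the two molecules form one complex. Bond lengths at the start and the end are left out, as too few were checked. C7-H3b is 1.60 Å in the transition state, and at the transition state Fe3-H3b comes to 1.69 Å. O6···H8 reads 1.73 Å in the transition structure, and at the saddle point N8-H8 stands at 1.04 Å. O6-C7 is 1.25 Å at the saddle point, and Fe3-H3a is 1.53 Å in the transition state. Fe3-N8 stands at 2.06 Å at the transition state. Fe3-P1 reads 2.20 Å at the saddle, and at the saddle point Fe3-P2 stands at 2.20 Å. The step ends at an ion pair, in which O6 is held by H8 on N8. It is not drawn, but at the end H3b is still held by Fe3 as well.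

The energies come next. OrbMol v2 imitates ωB97M-V/def2-TZVPD, and a small network trained at this level on like steps corrected its electronic energies. The complex was taken as a singlet throughout. Gas-phase electronic energy is meant, measured from the starting form. The step demands a climb of 14.2 kcal/mol to the saddle point. One arrangement and conformer of the partners was followed, and a lower one may exist. Counted from the start, the final form is 11.7 kcal/mol higher, and the profile gives 2.5 kcal/mol for the reverse step. One barrier of the step, forward or back, lies near the error of the method. Zero-point energy is left out of the electronic energies, and a hydrogen moves in this step.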